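`Clc1cccc(-c2cccc[n:1]2)c1.C[C:3](=[O:4])[O:2][OH:6]`

Start with what sits on the atoms that react. The nitrogen N1 is a pyridine ring nitrogen with no hydrogen and no substituent on it, and the ring carbon next to it carries a meta-chlorophenyl group. The partner is peracetic acid: its carbon C3 holds the carbonyl oxygen O4 and the peroxy oxygen O2, and O2 is joined to the outer oxygen O6, which carries the hydrogen H6. The whole step as drawn is `Clc1cccc(-c2cccc[n:1]2)c1.C[C:3](=[O:4])[O:2][OH:6]>>Clc1cccc(-c2cccc[n+:1]2[O-:6])c1.C[C:3]([OH:4])=[O:2]`.

As drawn, from left to right, this step is an oxidation of a pyridine at nitrogen to its N-oxide by a peracid.

Two molecules come out on the product side. One is the N-oxide `[O-:6][n+:1]1ccccc1-c1cccc(Cl)c1`, in which the outer peroxy oxygen now sits on the ring nitrogen. The other is acetic acid, `C[C:3](=[O:2])[OH:4]`. Two bonds are new. N1-O6 forms between the ring nitrogen and the outer peroxy oxygen. H6-O4 forms at the oxygen that was the carbonyl oxygen of the peracid. Two bonds are gone. O6-O2 breaks, which is the peroxide link, and O6-H6 breaks as well. As drawn, N1 carries a formal positive charge in the N-oxide and O6 a formal negative charge, while each product molecule is neutral overall. At the acid carbon the two oxygens trade roles: C3-O4 drops to a single bond, with O4 now a hydroxyl oxygen, and O2-C3 rises to a double bond, with O2 now the carbonyl oxygen.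

The level is B3LYP-D3(BJ)/def2-SVP in the gas phase, for geometries and harmonic frequencies too; for both reaction energies the reactant side's energy is taken off the product side's: a difference between the separate, relaxed molecules of the two sides; the class is one in which two molecules become two others. A correction of +0.5 kcal/mol leads from this step's reaction energy of -23.3 kcal/mol in electronic energy to -22.8 kcal/mol with zero-point energy. Zero-point energy is what vibrations hold even at absolute zero: the correction is the product side's zero-point energy less the reactant side's. Across all classes, over 2,071 computed steps in which two molecules become two others (none larger than 23 non-hydrogen atoms), the median of the corrections is +1.2 kcal/mol and four in five fall between -0.2 kcal/mol and +1.8 kcal/mol; for a similar step of a class not counted here: add 1.2 kcal/mol to its electronic reaction energy; margin 1.4 kcal/mol. A step run backwards has the opposite correction, though, so that estimate holds only for steps like those counted. Among 58 counted steps of this class the median correction is +0.6 kcal/mol; +0.5 kcal/mol to +0.7 kcal/mol holds four in five; the step told here stands at the lower end of that range. The reaction energy with zero-point energy of a further step of this class is estimated by its electronic reaction energy plus 0.6 kcal/mol, the margin being 0.1 kcal/mol, that range's farthest reach from its median; neither margin says how accurate a reaction energy is at this level: each measures the spread of the correction. For this step the count of molecules alone leads to -22.1 kcal/mol, the calculation to -22.8 kcal/mol: a gap of 0.7 kcal/mol, inside the count's margin of 1.4 kcal/mol. The class's rule on this step: -23.3 kcal/mol plus 0.6 kcal/mol gives -22.7 kcal/mol, 0.1 kcal/mol from the computed -22.8 kcal/mol, inside the class's margin of 0.1 kcal/mol; the nearer estimate is the class's.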